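The ring in which the bonds change has five atoms at the saddle point of this step, `CS(=O)(=O)[N:2]=[N+:5]=[N-:6].CC(C)C[C:4]#[CH:7]>>CC(C)C[c:4]1[n:2](S(C)(=O)=O)[n:5][n:6][cH:7]1`: N2, N5 and N6 of the azide, C4 and C7 of the alkyne. N2 carries the methylsulfonyl group, C4 carries the branched alkyl chain and C7 carries the hydrogen. In the drawn product N2 is bonded to C4 and N6 to C7, so two new bonds close a five-membered ring. As drawn, from left to right, this step is a 1,3-dipolar cycloaddition of an azide to an alkyne.

What has to be known before any barrier is quoted? First, where the structures come from: the saddle point and the minima on both sides were optimised at B3LYP-D3(BJ)/def2-SVP, and every other level here is a single point on those geometries. Two questions stay open. How high is the barrier at each of those levels? How far does each value lie from the one at the geometry's own level?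

Unless something else is named, an energy here is an electronic energy at B3LYP-D3(BJ)/def2-SVP in the gas phase and a barrier is counted from the separated molecules. The starting value is a 10.0 kcal/mol barrier above the separated molecules, in electronic energy at B3LYP-D3(BJ)/def2-SVP in the gas phase. Does that number belong to the structures alone, or to the level as well? A careful reader asks to see the same saddle point under other levels. One single point brings a 16.7 kcal/mol barrier above the separated molecules, in electronic energy at B3LYP/6-31G(d)//B3LYP-D3(BJ)/def2-SVP in the gas phase. The next one brings a 14.5 kcal/mol barrier above the separated molecules, in electronic energy at B3LYP-D3(BJ)/def2-TZVP//B3LYP-D3(BJ)/def2-SVP in the gas phase. A different functional on that same basis set gives a 20.1 kcal/mol barrier above the separated molecules, in electronic energy at M06-2X/def2-TZVP//B3LYP-D3(BJ)/def2-SVP in the gas phase. On the basis set of the geometry's own level, one more functional gives a 10.4 kcal/mol barrier above the separated molecules, in electronic energy at PBE0-D3(BJ)/def2-SVP//B3LYP-D3(BJ)/def2-SVP in the gas phase.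

Now the reaction energies. The first entry is a reaction energy of -70.4 kcal/mol between the separate, relaxed molecules of the two sides, in electronic energy at B3LYP-D3(BJ)/def2-SVP in the gas phase. Single points on the same minima give a reaction energy of -61.4 kcal/mol between the separate, relaxed molecules of the two sides, in electronic energy at B3LYP/6-31G(d)//B3LYP-D3(BJ)/def2-SVP in the gas phase, and then a reaction energy of -60.0 kcal/mol between the separate, relaxed molecules of the two sides, in electronic energy at B3LYP-D3(BJ)/def2-TZVP//B3LYP-D3(BJ)/def2-SVP in the gas phase. The remaining two are a reaction energy of -63.1 kcal/mol between the separate, relaxed molecules of the two sides, in electronic energy at M06-2X/def2-TZVP//B3LYP-D3(BJ)/def2-SVP in the gas phase and a reaction energy of -78.9 kcal/mol between the separate, relaxed molecules of the two sides, in electronic energy at PBE0-D3(BJ)/def2-SVP//B3LYP-D3(BJ)/def2-SVP in the gas phase.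

Back to the barrier, and to the size of each shift, taken in the same order. For the first single point, set against B3LYP-D3(BJ)/def2-SVP, B3LYP/6-31G(d)//B3LYP-D3(BJ)/def2-SVP raises the barrier, counted from the separated molecules, by 6.7 kcal/mol; both barriers are in electronic energy in the gas phase. For the second, set against B3LYP-D3(BJ)/def2-SVP, B3LYP-D3(BJ)/def2-TZVP//B3LYP-D3(BJ)/def2-SVP raises the barrier, counted from the separated molecules, by 4.5 kcal/mol; both barriers are in electronic energy in the gas phase. For the third, set against B3LYP-D3(BJ)/def2-SVP, M06-2X/def2-TZVP//B3LYP-D3(BJ)/def2-SVP raises the barrier, counted from the separated molecules, by 10.1 kcal/mol; both barriers are in electronic energy in the gas phase. For the fourth, set against B3LYP-D3(BJ)/def2-SVP, PBE0-D3(BJ)/def2-SVP//B3LYP-D3(BJ)/def2-SVP moves the barrier, counted from the separated molecules, by 0.4 kcal/mol: the two values count as about the same; both barriers are in electronic energy in the gas phase.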